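`CCOC(=O)/[CH:1]=[CH:4]\[CH2:6][N:8]=[N+:9]=[N-:2]>>CCOC(=O)[C@@H:1]([CH:4]=[CH2:6])[N:2]=[N+:9]=[N-:8]`

`c1ccc(/[CH:1]=[CH:4]\[CH2:6][N:8]=[N+:9]=[N-:2])cc1>>c1ccc([C@H:1]([N:2]=[N+:9]=[N-:8])[CH:4]=[CH2:6])cc1`

The two reactions drawn here belong to one class: read from left to right, each is a [3,3]-sigmatropic shift of an allylic azide (Winstein rearrangement).

In both reactions the reacting skeleton is the same: a chain of three carbons, C1, C4 and C6, with a double bond between C1 and C4, and an azide attached through N8 to the methylene carbon C6, its nitrogens running N8, N9, N2. The reactant of the ethoxycarbonyl member is an ethyl ester whose carbonyl carbon is bonded to C1; in the phenyl member a benzene ring is bonded to C1 through one of its carbons. In each reaction the terminal nitrogen N2 bonds to C1: N2-C1 forms and N8-C6 breaks. C6-C4 rises to a double bond and C4-C1 drops to a single bond. The one group that is changed, ethoxycarbonyl in one member and phenyl in the other, sits directly on C1, an atom that gains a bond in this shift. Each product is an azide isomeric with its reactant. Its C1 is a stereocentre as drawn and carries a hydrogen, the member's group, the azide attached through N2, and a vinyl group made up of C4 and C6.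

At 1.0 kcal/mol or less a gap counts as too close to call; electronic energy and the gas phase apply to every barrier here; a barrier means, for both members, the height above the reactant at its lowest located minimum; both levels use one set of geometries, optimised at B3LYP-D3(BJ)/def2-SVP.

At B3LYP-D3(BJ)/def2-SVP the barrier is 26.7 kcal/mol for the ethoxycarbonyl member and 25.7 kcal/mol for the phenyl member, a gap of 1.0 kcal/mol: too close to call.

At B3LYP-D3(BJ)/def2-TZVP one finds a barrier of 24.6 kcal/mol for the ethoxycarbonyl member and of 23.4 kcal/mol for the phenyl member: the two lie 1.2 kcal/mol apart, and the phenyl member has the lower barrier.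

With the change of level the ethoxycarbonyl member's barrier moves by -2.1 kcal/mol and the phenyl member's by -2.3 kcal/mol: the gap (the phenyl member's barrier less the ethoxycarbonyl member's) goes from -1.0 kcal/mol to -1.2 kcal/mol and so moves by 0.2 kcal/mol.

Among 106 counted pairs that 82 reactions of the class form, a gap moves by 0.4 kcal/mol in the median where a barrier moves by 2.3 kcal/mol (sizes alone), and by 0.9 kcal/mol or less in eight pairs of ten; where the gap is called at B3LYP-D3(BJ)/def2-SVP, in 92 pairs, the order holds at B3LYP-D3(BJ)/def2-TZVP in 86, turns in none and is too close to call in 6; this pair is among those counted.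

Where a further pair of the class comes in, the estimate of the gap at B3LYP-D3(BJ)/def2-TZVP is the gap at B3LYP-D3(BJ)/def2-SVP, to within 0.9 kcal/mol in eight cases of ten; against a gap's 0.4 kcal/mol, a barrier's own median move is 2.3 kcal/mol: twice as much or more; the 0.9 kcal/mol comes from the spread of the gaps' moves and says nothing of the error of either level.

This pair's gap moves by 0.2 kcal/mol, within the allowance of 0.9 kcal/mol; too close to call at B3LYP-D3(BJ)/def2-SVP, the pair's order is called at B3LYP-D3(BJ)/def2-TZVP: the phenyl member has the lower barrier.

How often such an estimate holds was counted on some computed cases of the class; for further cases it may hold less often.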